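`CC(=O)[C:8]#[N+:7][N-:6]C.C1CC1[N:5]=[CH2:1]`

How do I read this step from its structures, and what stands on each of its two sides?

Start with the ring of atoms in which the bonds change, five of them: C8, N7, N6, C1 and N5. They come from two molecules on the left and end in one molecule on the right: `CC(=O)[C:8]#[N+:7][N-:6]C.C1CC1[N:5]=[CH2:1]>>CC(=O)[C:8]1=[N:7][N:6](C)[CH2:1][N:5]1C1CC1`

The step drawn here, read from left to right, is a 1,3-dipolar cycloaddition of a nitrile imine to an imine.

On the left, the first molecule, `C[N-:6][N+:7]#[C:8]C(C)=O`, has its three reacting atoms in a chain: C8 is triply bonded to N7, N7 carries a formal plus charge, and N6 carries a formal minus charge. An acetyl group sits on C8, and a methyl group sits on N6. The second molecule, `[CH2:1]=[N:5]C1CC1`, has a double bond between N5 and C1. A cyclopropyl group sits on N5, and C1 is a methylene end with two hydrogens.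

On the right stands `CC(=O)[C:8]1=[N:7][N:6](C)[CH2:1][N:5]1C1CC1`, a single uncharged molecule with a five-membered ring of two carbons and three nitrogens. Two bonds form. C8-N5 joins the carbon end of the first molecule to the imine nitrogen, and N6-C1 joins the nitrogen end of the first molecule to the methylene carbon. No bond breaks outright. C8-N7 is a double bond on the right, and N5-C1 drops to a single bond. The formal charges on N7 and N6 are gone.

Each reaction energy is the difference between the separate, relaxed molecules of the two sides: what the product side has, less what the reactant side has; a single level serves throughout, B3LYP-D3(BJ)/def2-SVP in the gas phase, for geometries and harmonic frequencies too; in this class two molecules become one; 298.15 K, every species an ideal gas at 1 atm. This step has an electronic reaction energy of -61.9 kcal/mol; in free energy it stands at -42.2 kcal/mol: a correction of +19.7 kcal/mol. Two molecules end as one, so free motion has turned into vibration: the entropy term alone comes to +16.0 kcal/mol; the rest of the correction, +3.7 kcal/mol, is zero-point energy and thermal enthalpy. Over all 22,021 computed steps in which two molecules become one, whatever their class, none larger than 28 non-hydrogen atoms, the middle one of the corrections is +18.1 kcal/mol; four in five stay between +16.1 kcal/mol and +19.7 kcal/mol; a step of an unknown class can go by this: add 18.1 kcal/mol to its electronic reaction energy, give or take 2.0 kcal/mol. That count is mostly of cycloadditions, though, and a whole class of any kind can lie outside its margin, often at about 15 kcal/mol. Set apart as this class, 49 counted steps show a median correction of +19.2 kcal/mol, with +18.1 kcal/mol to +20.5 kcal/mol for four in five; the step told here stands inside that range. The class's rule gives a further step's reaction energy in free energy as its electronic reaction energy plus 19.2 kcal/mol, give or take 1.3 kcal/mol (how far that range reaches from its median); such a margin covers the correction alone and says nothing of how accurate either reaction energy is. Worked on this step, the rule by the count of molecules gives -43.8 kcal/mol; computed: -42.2 kcal/mol; 1.6 kcal/mol apart, inside the count's margin of 2.0 kcal/mol. By the class's median, -61.9 kcal/mol plus 19.2 kcal/mol, the estimate for this step is -42.7 kcal/mol: a gap of 0.5 kcal/mol to the computed -42.2 kcal/mol, inside the class's margin of 1.3 kcal/mol; here the class's rule comes nearer.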